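`CO[c:6]1o[cH:2][cH:3][cH:8]1.O=[N+]([O-])[CH:7]=[CH2:5]`

We begin with the ring of six reacting atoms: C6, C8, C3 and C2 come from the methoxyfuran `CO[c:6]1o[cH:2][cH:3][cH:8]1`, and C5 and C7 come from nitroethene `O=[N+]([O-])[CH:7]=[CH2:5]`. Let us read the two molecules on the board. In the methoxyfuran, C6 bears the methoxy group and is bonded to the ring oxygen, and C2 is bonded to that same oxygen and bears a hydrogen. C8 is bonded to C6, C3 is bonded to C2, and C8 and C3 are bonded to each other. In nitroethene, C7 bears the nitro group and C5 is the methylene end.

Some of the bookkeeping is common to all four paths we want to compare. Two bonds form between the molecules, and the ring oxygen stays bonded to C6 and C2 as a bridge in the bicyclic product. C8-C3 rises to a double bond. C6-C8 drops to a single bond, C3-C2 drops to a single bond, and C5-C7 drops to a single bond.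

The paths part over which atoms meet. On the meta paths, C6-C5 forms and C2-C7 forms. On the ortho paths, C6-C7 forms and C2-C5 forms. Each of these pairings then goes by two names, endo and exo, with the same bonds and a different product. With labels, the exo meta path runs `CO[c:6]1o[cH:2][cH:3][cH:8]1.O=[N+]([O-])[CH:7]=[CH2:5]>>CO[C@@:6]12O[C@@H:2]([CH:3]=[CH:8]1)[C@H:7]([N+](=O)[O-])[CH2:5]2`, and the endo ortho path runs `CO[c:6]1o[cH:2][cH:3][cH:8]1.O=[N+]([O-])[CH:7]=[CH2:5]>>CO[C@:6]12O[C@H:2]([CH:3]=[CH:8]1)[CH2:5][C@@H:7]2[N+](=O)[O-]`. The four products, in turn, are exo meta `CO[C@]12C=C[C@H](O1)[C@H]([N+](=O)[O-])C2`, endo meta `CO[C@@]12C=C[C@@H](O1)[C@H]([N+](=O)[O-])C2`, endo ortho `CO[C@]12C=C[C@H](C[C@@H]1[N+](=O)[O-])O2` and exo ortho `CO[C@@]12C=C[C@@H](C[C@@H]1[N+](=O)[O-])O2`.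

That leaves us three open questions. How far have the new bonds come at each transition state? How high is each barrier? And what goes along with those barriers across the four paths?

Before we follow the bonds, we fix our terms: bond orders are Wiberg bond orders in the IAO basis and charges are IAO charges, at B3LYP-D3(BJ)/def2-SVP. On the meta side, the two forming bonds have made 44% of their change in bond order on average at the transition state of the exo meta path, and the two forming bonds have made 44% of their change in bond order on average at the transition state of the endo meta path. On the ortho side, the two forming bonds have made 35% of their change in bond order on average at the transition state of the endo ortho path, and the two forming bonds have made 34% of their change in bond order on average at the transition state of the exo ortho path.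

Now we need the heights, all from one common zero. What follows is electronic energy at ωB97M-V/def2-TZVP on geometries from B3LYP-D3(BJ)/def2-SVP in the gas phase wherever nothing else is named, with each barrier counted from the separated molecules. In the calculation, in rising order of the barrier in electronic energy above the separated molecules at ωB97M-V/def2-TZVP//B3LYP-D3(BJ)/def2-SVP in the gas phase: the endo ortho path, 9.1 kcal/mol; the exo ortho path, 11.3 kcal/mol; the endo meta path, 14.6 kcal/mol, and the exo meta path, 15.0 kcal/mol, about the same. Within the ortho pairing, the endo ortho path is favoured over the exo ortho path, of the paths computed. The barrier in electronic energy above the separated molecules at ωB97M-V/def2-TZVP//B3LYP-D3(BJ)/def2-SVP in the gas phase of the exo ortho path lies 2.2 kcal/mol above that of the endo ortho path. Across the fork, the barrier in electronic energy above the separated molecules at ωB97M-V/def2-TZVP//B3LYP-D3(BJ)/def2-SVP in the gas phase of the endo ortho path lies 5.5 kcal/mol below that of the endo meta path. The barrier in electronic energy above the separated molecules at ωB97M-V/def2-TZVP//B3LYP-D3(BJ)/def2-SVP in the gas phase of the exo meta path lies 5.9 kcal/mol above that of the endo ortho path. Over all four paths we count a range of 5.9 kcal/mol between the lowest and the highest value of the barrier in electronic energy above the separated molecules at ωB97M-V/def2-TZVP//B3LYP-D3(BJ)/def2-SVP in the gas phase in the series.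

Where along its path does each saddle point stand? For the meta structures, the transition state of the exo meta path is central, and the transition state of the endo meta path is central. For the ortho structures, the transition state of the endo ortho path is early, and the transition state of the exo ortho path is early.

Do the two new bonds keep pace with each other? Looking across all four structures, in rising order of the synchronicity at the transition state: the exo ortho path, 0.34, and the endo ortho path, 0.36, about the same; the endo meta path, 0.89, and the exo meta path, 0.89, about the same. Within the ortho pairing, at the transition state of the endo ortho path, C6-C7 is less advanced than C2-C5, and at the transition state of the exo ortho path, C2-C5 is further along than C6-C7.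

Next we turn to the carbon that bears the methoxy group. In the optimised structures, in rising order of the charge on C6 at the transition state: the endo meta path, 0.38 e, and the exo meta path, 0.38 e, about the same; the endo ortho path, 0.43 e, and the exo ortho path, 0.44 e, about the same. Does the charge on C6 at the transition state go along with the barrier here?

Among the four paths, in every pair that differs in both, the lower barrier in electronic energy above the separated molecules at ωB97M-V/def2-TZVP//B3LYP-D3(BJ)/def2-SVP in the gas phase goes with the more positive charge on C6 at the transition state; in one further pair the barrier differs though that charge does not.

Now the forming bonds. Does their mean share of the change in bond order go along with the barrier here?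

Among the four paths, in every pair that differs in both, the lower barrier in electronic energy above the separated molecules at ωB97M-V/def2-TZVP//B3LYP-D3(BJ)/def2-SVP in the gas phase goes with the smaller mean share of their change in bond order that the two forming bonds have made at the transition state; in one further pair the barrier differs though that share does not.

Now the reaction energies. On the meta side we find a reaction energy of -20.1 kcal/mol in electronic energy between the separate, relaxed molecules of the two sides at ωB97M-V/def2-TZVP//B3LYP-D3(BJ)/def2-SVP in the gas phase on the exo meta path and a reaction energy of -20.8 kcal/mol in electronic energy between the separate, relaxed molecules of the two sides at ωB97M-V/def2-TZVP//B3LYP-D3(BJ)/def2-SVP in the gas phase on the endo meta path. On the ortho side we find a reaction energy of -19.4 kcal/mol in electronic energy between the separate, relaxed molecules of the two sides at ωB97M-V/def2-TZVP//B3LYP-D3(BJ)/def2-SVP in the gas phase on the endo ortho path and a reaction energy of -18.6 kcal/mol in electronic energy between the separate, relaxed molecules of the two sides at ωB97M-V/def2-TZVP//B3LYP-D3(BJ)/def2-SVP in the gas phase on the exo ortho path. Does the reaction energy go along with the barrier here?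

Among the four paths, in every pair that differs in both, the lower barrier in electronic energy above the separated molecules at ωB97M-V/def2-TZVP//B3LYP-D3(BJ)/def2-SVP in the gas phase goes with the higher reaction energy between the separate, relaxed molecules of the two sides; in two further pairs the barrier differs though the reaction energy does not.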